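`C[C:7]#[N+:2][O-:9].C/[CH:5]=[CH:8]/C=O`

Five atoms form the ring in which everything changes here: C7, N2 and O9 of `C[C:7]#[N+:2][O-:9]`, and C5 and C8 of `C/[CH:5]=[CH:8]/C=O`. As drawn, C7 and N2 share a triple bond, N2 carries a positive formal charge and O9 a negative one. C5 and C8 are the two ends of a double bond, and C8 bears the aldehyde group. In the product `C[C:7]1=[N:2][O:9][C@H:5](C)[C@H:8]1C=O` two new bonds stand: C7-C8 forms and O9-C5 forms. C7-N2 drops to a double bond, and C8-C5 drops to a single bond. At the saddle point of the calculation, the aldehyde carbonyl group lies s-trans to the reacting C8-C5 double bond.

How high is the barrier of this ring closure? A sceptic asks back: which kind of energy, counted from where, by which method, in which medium? The convention has to be fixed before any number means anything: unless something else is named, an energy here is an electronic energy at ωB97M-V/def2-TZVP on geometries from B3LYP-D3(BJ)/def2-SVP in the gas phase, and a barrier is counted from the separated molecules. Under that convention the saddle point stands for a 9.7 kcal/mol barrier in electronic energy above the separated molecules at ωB97M-V/def2-TZVP//B3LYP-D3(BJ)/def2-SVP in the gas phase.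

What has to be known next is the starting point of the count. Is there another place from which the climb can be counted? The same saddle point also means a 16.6 kcal/mol barrier in electronic energy above the complex of the two partners at ωB97M-V/def2-TZVP//B3LYP-D3(BJ)/def2-SVP in the gas phase.

How far apart do the two zeros lie at the method that supplied the geometries? There, counted from the complex of the two partners the barrier in electronic energy at B3LYP-D3(BJ)/def2-SVP in the gas phase is 9.1 kcal/mol higher than counted from the separated molecules. The depth of the complex is no sharp number here: in a double-zeta basis close partners borrow each other's basis functions, and that lowers both the complex and the transition state by a few kcal/mol against the separated molecules.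

The next thing to pin down is the method itself. What do other methods say about the very same structures? Computed side by side, keeping the structures of the saddle point and of the minima on both sides as B3LYP-D3(BJ)/def2-SVP gave them, the barrier in electronic energy above the separated molecules in the gas phase is 5.9 kcal/mol at B3LYP-D3(BJ)/def2-SVP, 4.5 kcal/mol at B3LYP-D3(BJ)/6-31G(d), 5.7 kcal/mol at PBE0-D3(BJ)/def2-SVP, 9.5 kcal/mol at ωB97X-D/def2-SVP and 9.7 kcal/mol at ωB97M-V/def2-TZVP.

Against the geometry's own method each shift can be named singly. For one, in electronic energy in the gas phase, the change from B3LYP-D3(BJ)/def2-SVP to B3LYP-D3(BJ)/6-31G(d)//B3LYP-D3(BJ)/def2-SVP lowers the barrier, counted from the separated molecules, by 1.4 kcal/mol. For another, in electronic energy in the gas phase, the change from B3LYP-D3(BJ)/def2-SVP to PBE0-D3(BJ)/def2-SVP//B3LYP-D3(BJ)/def2-SVP moves the barrier, counted from the separated molecules, by 0.1 kcal/mol, which counts as about the same. For a third, in electronic energy in the gas phase, the change from B3LYP-D3(BJ)/def2-SVP to ωB97X-D/def2-SVP//B3LYP-D3(BJ)/def2-SVP raises the barrier, counted from the separated molecules, by 3.6 kcal/mol.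

The surroundings remain. What does a continuum around the molecules do to the number? For toluene, going from the gas phase to a conductor-like polarizable continuum model of toluene at B3LYP-D3(BJ)/def2-SVP, in electronic energy, raises the barrier, counted from the separated molecules, by 1.8 kcal/mol, while going from the gas phase to the SMD (solvation model based on density) continuum model of toluene at B3LYP-D3(BJ)/def2-SVP, in electronic energy, raises the barrier, counted from the separated molecules, by 2.8 kcal/mol. For acetonitrile, going from the gas phase to a conductor-like polarizable continuum model of acetonitrile at B3LYP-D3(BJ)/def2-SVP, in electronic energy, raises the barrier, counted from the separated molecules, by 3.6 kcal/mol, and going from the gas phase to the SMD (solvation model based on density) continuum model of acetonitrile at B3LYP-D3(BJ)/def2-SVP, in electronic energy, raises the barrier, counted from the separated molecules, by 3.6 kcal/mol.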